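Which bonds have to be made, and which broken, and between which labelled atoms, in `CC(=O)[C:8]#[N+:7][O-:2].C[C:4]#[CH:1]>>CC(=O)[c:8]1[n:7][o:2][cH:1][c:4]1C`? The step drawn here, read from left to right, is a 1,3-dipolar cycloaddition of a nitrile oxide to an alkyne. On the left you have two molecules. One is acetyl nitrile oxide: C8 carries an acetyl group and a triple bond to N7, and N7, with a formal plus charge, is bonded to O2, with a formal minus charge. The other is propyne: C4 carries a methyl group, C1 carries a hydrogen, and a triple bond joins them. On the right stands one molecule, an isoxazole, a neutral aromatic ring of five atoms. What is new? Two bonds form: C8-C4 and O2-C1. What is gone? No atom pair comes apart. On the left, C8-N7 and C4-C1 are triple bonds; on the right, both are aromatic ring bonds. The energies are electronic, in the gas phase; by reaction energy is meant the difference between the separate, relaxed molecules of the two sides; one set of geometries, optimised at B3LYP-D3(BJ)/def2-SVP, serves both levels. This step's reaction energy reads -82.5 kcal/mol at M06-2X/def2-TZVP and -86.3 kcal/mol at ωB97M-V/def2-TZVP, a shift of -3.8 kcal/mol. For this class (231 counted steps), the median shift is -4.8 kcal/mol and eight of ten fall between -5.4 kcal/mol and -3.9 kcal/mol; this step, one of those counted, lies over that span. As to a further step of the class, the reaction energy at ωB97M-V/def2-TZVP is estimated as the one at M06-2X/def2-TZVP less 4.8 kcal/mol, allowing 0.9 kcal/mol, that span's farthest reach from its median; the margin tells how well the one level can stand in for the other in this class, not how accurate either is. This step by the rule: -82.5 kcal/mol less 4.8 kcal/mol comes to -87.3 kcal/mol; the calculation at ωB97M-V/def2-TZVP has -86.3 kcal/mol, a gap of 1.0 kcal/mol, outside the margin.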